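The forecaster thought first of a ring of reacting atoms in which one molecule hands two things to the other. I keep that thought aside and read the structures myself.

The reactants are `C[CH:2]=[O:6]` and `C[CH:5]([O:4]O)[CH3:1]`. In the hydroperoxide, C5 carries O4 and is bonded to C1. C1 carries H1. In the aldehyde, C2 is double-bonded to O6. The products are `C[CH:5]=[CH2:1]` and `C[CH:2]([OH:6])[O:4]O`. I compare the two sides. O4-C2 forms. H1-O6 forms. C1-H1 breaks. C5-O4 breaks. C5-C1 rises to a double bond. C2-O6 drops to a single bond. The reacting atoms are C1, H1, O6, C2, O4 and C5, six of them, so they can close a ring.

Now the forecast. The forecaster reasoned that breaking a carbon-oxygen bond and a carbon-hydrogen bond should be costly. It reasoned that the new bonds would pay back only part of that cost at the top. The forecaster judged the overall energy change to be close to neutral, and it inferred that the transition state should be central. The forecaster expected the hydrogen to sit roughly in the middle of its transfer, with C1-H1 stretched accordingly. It expected C5-O4 to be considerably elongated. The forecaster argued that positive charge developing on the secondary carbon C5 would be helped by the methyl groups there. From all this it guessed a barrier and two lengths.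

I turn to the calculation.

The RGD1 data set reports no path followed from this saddle point at a DFT level; it assigned the saddle point to this reaction with a trained classifier. The saddle point and the energies are the set's: electronic energies at B3LYP-D3/TZVP in the gas phase, each side as the set optimised it, each molecule on its own. Ours, at B3LYP-D3(BJ)/def2-SVP on the set's geometries, are the bond orders (Wiberg, IAO basis) and the IAO charges.

I take the hydrogen side of the ring. The optimised saddle point has a C1-H1 distance of 1.26 Å at the transition state. On this length, the forecast of 1.35 Å for C1-H1 was 0.09 Å too long, which counts as a hit. The hydrogen's other contact shows an H1-O6 distance of 1.41 Å. In bond orders I read a C1-H1 bond order of 0.56 and an H1-O6 bond order of 0.30.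

Next the oxygen side. The computed structure gives a C5-O4 distance of 2.06 Å. The forecast of 2.00 Å for C5-O4 was 0.06 Å too short, which counts as a hit. The new bond from O4 appears with an O4-C2 distance of 1.63 Å. The bond orders here are a C5-O4 bond order of 0.34 and an O4-C2 bond order of 0.65.

The two bonds that only change their order come next. I find a C5-C1 bond order of 1.30 and a C2-O6 bond order of 1.26.

How far has each bond come? For the breaking pair: C1-H1 has made 41% of its change in bond order, and C5-O4 has made 63% of its change in bond order. For the forming pair: O4-C2 has made 69% of its change in bond order, and H1-O6 has made 35% of its change in bond order. Setting the sides of the ring against each other, at the transition state, C1-H1 is less advanced than C5-O4. Likewise, at the transition state, O4-C2 is further along than H1-O6. I want one figure for the whole ring: on average the four forming and breaking bonds stand at 52% of their change in bond order at the transition state. As to where the saddle point sits, the blind forecast that the transition state would be central holds: this is a central transition state.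

The energies remain. Between the two sides the calculation finds a reaction energy that comes to 7.2 kcal/mol. At this level, with each molecule on its own, that is more uphill than the forecaster's guess of close to neutral. For the way back there is a 38.4 kcal/mol reverse barrier above the separate products. In the forward direction the saddle point stands as a 45.6 kcal/mol barrier above the separate reactants. For this height, the blind forecast of 42.0 kcal/mol for the barrier was 3.6 kcal/mol too low.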